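`CC(C)/[CH:2]=[S+:8]/[O-:7].Brc1ccc([CH:4]=[CH2:9])cc1>>CC(C)[C@@H:2]1[S:8][O:7][C@@H:4](c2ccc(Br)cc2)[CH2:9]1`

`CC(C)/[CH:2]=[S+:8]/[O-:7].C1CC1[CH:4]=[CH2:9]>>CC(C)[C@H:2]1[S:8][O:7][C@H:4](C2CC2)[CH2:9]1`

Taken from left to right as drawn, the one reaction is a 1,3-dipolar cycloaddition of a sulfine (a thiocarbonyl oxide) to an alkene and so is the other.

The 4-bromophenyl member and the cyclopropyl member start from one and the same sulfine: an isopropyl group stands on C2, C2 is double-bonded to S8, and S8 bears O7, with a formal positive charge on S8 and a formal negative charge on O7. Its partner on the left-hand side is in each case a monosubstituted alkene, with the double bond between C4 and the methylene end C9. On the right-hand side stands a single molecule, a saturated five-membered ring built from C2, S8, O7, C4 and C9, with no formal charges. The right-hand side has two bonds that the left-hand side lacks: C2-C9 and O7-C4 form. The C2-S8 double bond drops to a single bond, and the C4-C9 double bond drops to a single bond. No pair of atoms bonded on the left-hand side is parted.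

The one group that is changed stands on C4. In the 4-bromophenyl member it is a 4-bromophenyl group, in the cyclopropyl member a cyclopropyl group, each bonded directly to C4 through a ring carbon. C4 is itself an atom whose bonds change: on the left-hand side it is the substituted alkene carbon, and on the right-hand side it is the ring carbon bonded to O7 and C9, with the group on it. The bromine atom stands at the para position of the benzene ring, away from every atom whose bonds change.

What is compared throughout is the electronic reaction energy in the gas phase; a reaction energy is, for both members, the difference between the separate, relaxed molecules of the two sides, left-hand side subtracted from right-hand side; which member has the lower, that is the more negative, reaction energy is said only for differences above 1.0 kcal/mol; structures are not part of the comparison: reactants and products are those optimised at B3LYP-D3(BJ)/def2-SVP for both levels.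

At M06-2X/def2-TZVP the 4-bromophenyl member shows a reaction energy of -36.0 kcal/mol, the cyclopropyl member one of -37.6 kcal/mol: a difference of 1.6 kcal/mol, and the cyclopropyl member lies lower.

At ωB97M-V/def2-TZVP the reaction energy of the 4-bromophenyl member is -35.7 kcal/mol and that of the cyclopropyl member -36.9 kcal/mol: a difference of 1.2 kcal/mol, and the cyclopropyl member lies lower.

The cyclopropyl member's reaction energy less the 4-bromophenyl member's equals the energy of an exchange on paper, in which the cyclopropyl member's reaction runs forwards and the 4-bromophenyl member's backwards.

The 4-bromophenyl member's reaction energy shifts by +0.3 kcal/mol between M06-2X/def2-TZVP and ωB97M-V/def2-TZVP; the cyclopropyl member's shifts by +0.7 kcal/mol; with its sign, the difference is -1.6 kcal/mol before and -1.2 kcal/mol after the change, 0.4 kcal/mol apart.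

Within the class (480 counted pairs from 376 reactions), the median shift of a reaction energy is 0.6 kcal/mol in size, the median change of a difference 0.3 kcal/mol; eight in ten differences change by 0.7 kcal/mol or less; for the 354 pairs that can be ranked at M06-2X/def2-TZVP, the ranking at ωB97M-V/def2-TZVP is the same in 334, reversed in none and too close to call in 20; this pair was itself counted.

In the case of one more pair from this class, no correction is applied: the difference at M06-2X/def2-TZVP is taken over at ωB97M-V/def2-TZVP, and eight times out of ten that misses by 0.7 kcal/mol or less; the ranking is kept in 334 of 354 ranked pairs; for a single reaction energy the median shift is 0.6 kcal/mol, two times the difference's 0.3 kcal/mol or more; the counts compare one setting with the other and give no verdict on either level.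

The rule, applied to this pair, misses by 0.4 kcal/mol, within the 0.7 kcal/mol allowed; and the cyclopropyl member keeps the lower reaction energy from M06-2X/def2-TZVP to ωB97M-V/def2-TZVP.

How often such an estimate holds was counted on some computed cases of the class; for further cases it may hold less often.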